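Look at `C1C[O:5][CH2:1]CO1>>C1C[O+:5]=[C-:1]CO1.[H][H]` and start with what sits around the reacting atoms. What does C1 carry on the left? Two hydrogens, H1a and H1b, the ring oxygen O5, and one neighbouring methylene group, whose carbon bears the second ring oxygen. The steps of its class are taken from two public data sets and computed anew: those in which the same pattern of bonds between the same elements forms, breaks and changes in order.

So what is the reactant? It is dioxane, a saturated ring of six atoms: four methylene groups and two oxygens, with each oxygen joined to two methylene carbons. The molecule as drawn has no double bond, no formal charge and no substituent. O5 carries two single bonds, one to C1 and one to a methylene carbon of the ring.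

Which bonds change? C1-H1a breaks and C1-H1b breaks. H1a-H1b forms, and those two atoms leave as molecular hydrogen, the second product `[H][H]`. The other three methylene groups and the second oxygen take no part in the bond changes as drawn. What shape do the reacting atoms take at the saddle point? Three of the four named atoms form a ring there, and a bond that changes lies outside it.

And the organic product, `[C-:1]1=[O+:5]CCOC1`? Its ring keeps all six atoms. C1-O5 rises to a double bond, and as drawn C1 now bears a formal negative charge and no hydrogen, while O5 bears a formal positive charge.

Barriers from the minimum at the reactant end of the path, in electronic energy, in the gas phase, on geometries optimised at B3LYP-D3(BJ)/def2-SVP. Between B3LYP/def2-SVP and B3LYP-D3(BJ)/def2-SVP this step's barrier moves by -0.6 kcal/mol: from 89.0 kcal/mol to 88.4 kcal/mol. Over 75 steps of the class, computed alike, that change has a median of -0.7 kcal/mol; its middle eight tenths run from -0.9 kcal/mol to -0.5 kcal/mol: this step lies inside that span. Add the class's median to a barrier at B3LYP/def2-SVP: in eight of ten or more of these steps the sum lay within 0.2 kcal/mol of the barrier at B3LYP-D3(BJ)/def2-SVP; on a next step of the class allow for as much. For this step too the sum came within the allowance: 88.3 kcal/mol, 0.1 kcal/mol from its barrier at B3LYP-D3(BJ)/def2-SVP; with nothing added the two barriers lie 0.6 kcal/mol apart; this step is itself among the 75 steps counted.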